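Frontier orbital energies open the analysis of the step `[CH:8]#[N+:3][S-:2].C/[N:7]=[CH:9]/CC(F)F>>C[N:7]1[S:2][N:3]=[CH:8][C@H:9]1CC(F)F`. Partner A is `[CH:8]#[N+:3][S-:2]`, which bears S2, N3 and C8, and partner B is `C/[N:7]=[CH:9]/CC(F)F`, which bears N7 and C9. Throughout, what follows is electronic energy at M06-2X/def2-TZVP on geometries from B3LYP-D3(BJ)/def2-SVP in the gas phase, with each barrier counted from the complex of the two partners, wherever nothing else is named. The calculation places the HOMO of partner A at -6.3 eV at B3LYP-D3(BJ)/def2-SVP and the LUMO of partner A at -0.7 eV at B3LYP-D3(BJ)/def2-SVP. Partner B has the HOMO of partner B at -7.1 eV at B3LYP-D3(BJ)/def2-SVP and the LUMO of partner B at -0.4 eV at B3LYP-D3(BJ)/def2-SVP. Which pairing of filled and empty orbitals lies closer? The gap from the HOMO of partner A to the LUMO of partner B at B3LYP-D3(BJ)/def2-SVP, 5.9 eV, is smaller than the gap from the HOMO of partner B to the LUMO of partner A at B3LYP-D3(BJ)/def2-SVP, 6.5 eV. The step drawn here, read from left to right, is a 1,3-dipolar cycloaddition of a nitrile sulfide to an imine. This way round is one of two ways in which these two partners could add; calculation alone does not settle which way such partners take in an experiment.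

Partner A is a chain of three heavy atoms: C8 carries one hydrogen and a triple bond to N3, and N3 is bonded to S2, with a formal positive charge on N3 and a formal negative charge on S2. Partner B has a methyl group on N7, a double bond from N7 to C9, and a difluoroethyl group on C9. The product is a five-membered ring of S2, N3, C8, C9 and N7, so two new bonds form, C8-C9 and S2-N7. C9-N7 drops to a single bond, and C8-N3, triple in partner A, is double in the product. How long are the new bonds at the saddle point, how far has each come, and what does the whole step cost?

The optimised saddle point has 2.11 Å for C8-C9 and 2.60 Å for S2-N7 at the transition state. The finished ring has C8-C9 measuring 1.53 Å at the product end of the path and S2-N7 measuring 1.76 Å. The charges are IAO charges and the bond orders are of Wiberg's kind, in the IAO basis, at B3LYP-D3(BJ)/def2-SVP. Which of the two new bonds has come further? The bond order of S2-N7 at the transition state, 0.27, is smaller than that of C8-C9, 0.36. C8-C9 has made 37% of its change in bond order at the transition state, and S2-N7 has made 28% of its change in bond order. The two multiple bonds stand at a C8-N3 bond order of 2.13 and a C9-N7 bond order of 1.60. On average the two forming bonds stand at 33% of their change in bond order, and the transition state is early. The path has a single stage.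

Which partner gives electrons? Partner A has given up 0.06 e of charge at the transition state, and partner B has taken up 0.06 e of charge at the transition state. What does it cost to bend each partner into shape? The electronic distortion energy of partner B at B3LYP-D3(BJ)/def2-SVP in the gas phase, 8.1 kcal/mol, is smaller than that of partner A, 18.2 kcal/mol. Against these costs stands an electronic interaction energy of -16.3 kcal/mol between the two distorted partners at the transition state at B3LYP-D3(BJ)/def2-SVP in the gas phase.

How high is the climb? The calculation gives a barrier that comes to 19.3 kcal/mol above the complex of the two partners, in electronic energy at M06-2X/def2-TZVP//B3LYP-D3(BJ)/def2-SVP in the gas phase. The step ends with a -32.6 kcal/mol reaction energy between the minima at the two ends of the path, in electronic energy at M06-2X/def2-TZVP//B3LYP-D3(BJ)/def2-SVP in the gas phase.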